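Notes on one step, forecast against calculation. What the forecaster had: the structures, the bonds that change, the level, the medium and the question. What it lacked: every number of the calculation.

The reaction as drawn is `COC(=O)[C:6](C)=[N+:8]=[N-:1].C[C:4]#[C:5]CO>>COC(=O)[C@:6]1(C)[N:8]=[N:1][C:5](CO)=[C:4]1C`.

As drawn, from left to right, this step is a 1,3-dipolar cycloaddition of a diazo compound to an alkyne.

Partner A is `COC(=O)[C:6](C)=[N+:8]=[N-:1]`, which bears N1, C6 and N8, and partner B is `C[C:4]#[C:5]CO`, which bears C4 and C5.

Reading the drawing first. In partner A, N8 stands between C6 and the terminal nitrogen N1, and C6 bears a methyl group and the ester group. In partner B, C4 and C5 are the alkyne carbons; C4 bears a methyl group and C5 the hydroxymethyl group. Two bonds form, C6-C4 and N1-C5, and a ring of five atoms closes, running C6, N8, N1, C5, C4. C6-N8 drops to a single bond. C4-C5 is drawn triple in partner B and double in the ring. In the product, C6 holds the methyl group, the ester group, N8 and C4.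

The forecaster reasoned that C6 would be the more nucleophilic and more polarizable end of the dipole, and that N1 would be the poorer donor. The forecaster judged partner B almost neutral electronically, and it concluded that the main interaction would join C6 to C4. From that it expected C6-C4 to be the shorter of the two forming distances at the transition state, with N1-C5 the longer one.

For the barrier, the forecaster reasoned that the ester group on C6 would lower both frontier orbitals of partner A, helping one interaction and weakening the other. The forecaster expected the groups on C6 and C4 to hamper the approach, and it assumed that the linear alkyne would have to bend. The forecaster pictured forming bonds that would still be long at the transition state, and it concluded that the transition state would be central.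

Now the calculation, starting with the height of the climb. Here the level is ωB97M-V/def2-TZVP//B3LYP-D3(BJ)/def2-SVP in the gas phase, energies are told in electronic energy with zero-point energy and a barrier is measured from the separated molecules, save where something else is named. The path has a single stage. Reaching the saddle point takes a barrier that comes to 19.2 kcal/mol in electronic energy with zero-point energy above the separated molecules at ωB97M-V/def2-TZVP//B3LYP-D3(BJ)/def2-SVP in the gas phase. The blind forecast of 21.0 kcal/mol for the barrier in electronic energy with zero-point energy above the separated molecules at ωB97M-V/def2-TZVP//B3LYP-D3(BJ)/def2-SVP in the gas phase turned out 1.8 kcal/mol too high, which counts as a hit. The whole step carries a -46.5 kcal/mol reaction energy in electronic energy with zero-point energy between the separate, relaxed molecules of the two sides at ωB97M-V/def2-TZVP//B3LYP-D3(BJ)/def2-SVP in the gas phase.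

Next the geometry of the saddle point, one new bond at a time. The optimised structure has a C6-C4 distance of 2.29 Å at the transition state. The forecast of 2.25 Å for C6-C4 turned out 0.04 Å too short, which counts as a hit. The other new bond comes with an N1-C5 distance of 2.21 Å. The forecast of 2.50 Å for N1-C5 turned out 0.29 Å too long. The forecast that C6-C4 would be the shorter forming distance does not hold: N1-C5 is the shorter one. In the product ring these two bonds stand at a C6-C4 distance of 1.51 Å at the product end of the path and an N1-C5 distance of 1.43 Å.

Then the orbitals of the separate partners. Partner A has the HOMO of partner A at -6.4 eV at B3LYP-D3(BJ)/def2-SVP and the LUMO of partner A at -1.8 eV at B3LYP-D3(BJ)/def2-SVP. Partner B has the HOMO of partner B at -7.0 eV at B3LYP-D3(BJ)/def2-SVP and the LUMO of partner B at 0.7 eV at B3LYP-D3(BJ)/def2-SVP. The gap from the HOMO of partner B to the LUMO of partner A at B3LYP-D3(BJ)/def2-SVP, 5.2 eV, is smaller than the gap from the HOMO of partner A to the LUMO of partner B at B3LYP-D3(BJ)/def2-SVP, 7.1 eV.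

Charge and bond order remain. By bond order is meant the Wiberg bond order in the IAO basis, by charge the IAO charge, at B3LYP-D3(BJ)/def2-SVP. At the saddle point, partner A has given up 0.04 e of charge at the transition state, and partner B has taken up 0.04 e of charge at the transition state.

How far have the bonds come? The bond order of C6-C4 at the transition state, 0.28, and that of N1-C5, 0.29, are about the same. The bonds inherited from the partners show a bond order of 1.23 for C6-N8 at the transition state, a bond order of 2.45 for C4-C5 and a bond order of 2.26 for N8-N1. C6-C4 has covered 28% of the way to its product bond order, and N1-C5 has covered 27% of the way to its product bond order. The two forming bonds have made 28% of their change in bond order on average, with a synchronicity of 0.98 at the transition state. The blind forecast that the transition state would be central does not hold: the saddle point is early.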